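`COc1ccc([S@@:5](=[O:2])[C@@H:8](C)[CH3:6])cc1`

The sulfur of the reactant, S5, carries three groups as drawn: the oxygen O2 on a double bond, an aryl ring with a methoxy group para to the sulfur, and an isopropyl group joined through its central carbon, C8. The two methyl groups on C8 are alike in the plain structure, and the labels pick out one of them, C6, with its hydrogen H6. The step as drawn is `COc1ccc([S@@:5](=[O:2])[C@@H:8](C)[CH3:6])cc1>>COc1ccc([S:5][OH:2])cc1.C[CH:8]=[CH2:6]`. As drawn, from left to right, this step is a sulfoxide syn elimination. The left side holds one neutral molecule, the aryl isopropyl sulfoxide, and the right side holds two neutral molecules. One of them is `COc1ccc([S:5][OH:2])cc1`, a sulfenic acid, in which S5 bears the aryl ring and a hydroxyl group made of O2 and the former H6. The other is `[CH2:6]=[CH:8]C`, propene, built from C8, C6 and the unlabelled methyl carbon. The reacting atoms form an unbroken chain in the sulfoxide: H6 on C6, C6 on C8, C8 on S5, S5 on O2. New on the product side is H6-O2, which joins the oxygen to the hydrogen of the methyl group. Gone are H6-C6 and C8-S5. C6-C8 rises to a double bond. The sulfur-oxygen bond is drawn double on the left and single on the right. The stereo mark at S5 in the sulfoxide has no counterpart in the sulfenic acid. Throughout this class one molecule becomes two; energies, geometries and harmonic frequencies alike come from B3LYP-D3(BJ)/def2-SVP, gas phase; each reaction energy is the difference between the separate, relaxed molecules of the two sides: what the product side has, less what the reactant side has. A correction of -2.8 kcal/mol leads from this step's reaction energy of 14.8 kcal/mol in electronic energy to 12.0 kcal/mol with zero-point energy. Every vibration keeps some energy even at absolute zero, its zero-point energy; two molecules made from one have fewer vibrations together than the one had. Class aside, over 8,144 computed steps in which one molecule becomes two, none larger than 24 non-hydrogen atoms, the correction has a median of -3.8 kcal/mol, and four in five lie between -5.0 kcal/mol and -2.4 kcal/mol; without a class to go by, the estimate is the electronic reaction energy less 3.8 kcal/mol, give or take 1.4 kcal/mol. For the 93 steps counted in this class alone the correction has a median of -2.9 kcal/mol and spans -3.2 kcal/mol to -2.5 kcal/mol in four cases of five; the step told here stands inside that range. The class's rule gives a further step's reaction energy with zero-point energy as its electronic reaction energy less 2.9 kcal/mol, give or take 0.4 kcal/mol, as far as that range reaches from the median; the two margins come from how far the corrections scatter; the error of the level itself is in neither. On this step the coarser rule gives 11.0 kcal/mol against 12.0 kcal/mol computed: 1.0 kcal/mol apart, inside the coarser rule's margin of 1.4 kcal/mol. The class's rule yields 14.8 kcal/mol less 2.9 kcal/mol, that is 11.9 kcal/mol, and leaves 0.1 kcal/mol to the computed 12.0 kcal/mol: inside the class's margin of 0.4 kcal/mol; of the two the class's rule lands nearer.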